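`[O-:6][C:1](=O)[C@@H](c1c(C)nc2c(c1-c1sccc1)cccc2)OC(C)(C)C.C[CH2:2][Br:3]`

Two bonds concern us on this board, O6-C2 and C2-Br3, in `[O-:6][C:1](=O)[C@@H](c1c(C)nc2c(c1-c1sccc1)cccc2)OC(C)(C)C.C[CH2:2][Br:3]>>c1cc2c(cc1)nc(C)c(c2-c1cccs1)[C@@H](OC(C)(C)C)[C:1](=O)[O:6][CH2:2]C.[Br-:3]`. O6-C2 forms and C2-Br3 breaks. O6 is an oxygen of the carboxylate group on C1 of the substrate; C2 is the methylene carbon of the bromoethane, and it carries Br3. In the products C2 is bonded to O6 in an ethyl ester group, and Br3 stands as bromide. In kind, the step is a displacement of halide from an alkyl halide by a carboxylate.

What we want to pin down is one saddle point. How high is it? In which kind of energy do we mean that height? From where do we count it? Let us fix our convention now: gas-phase electronic energy is meant, measured from the isolated molecules, where nothing else is named. Structures and energies stem from OrbMol v2 (a neural network potential). For this step we write up a barrier of 3.9 kcal/mol, in electronic energy, above the isolated molecules. The path was traced from a single initial conformer.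

Now we go from the bare electronic energy to the next kind we have on the board, free energy, with its low modes treated after Grimme. Each vibration's entropy then lies between that of a harmonic oscillator and that of a free rotor, and the softer the vibration, the closer to the rotor, while zero-point energy and enthalpy stay harmonic. On the scale of free energy (298 K and 1 atm, low modes treated after Grimme), the barrier counted from the isolated molecules is 12.7 kcal/mol higher than in electronic energy. The saddle point now carries a barrier of 16.6 kcal/mol, in free energy, above the separated molecules.

Then the count itself. We have two partners here, the substrate and the bromoethane: do we count from them as separated molecules, or from the pair joined in one minimum? How far apart do those two zeros lie? The electronic barrier is 12.5 kcal/mol higher from the two partners' complex than from the separated molecules. Written that way, the saddle point carries a barrier of 16.4 kcal/mol, in electronic energy, above the complex of the two partners. Turning to free energy once more, we write a barrier of 17.0 kcal/mol, in free energy, above the complex of both partners. The potential imitates ωB97M-V/def2-TZVPD.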